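The forecaster had the drawing of the two molecules, the bonds that change, the level of theory and the medium to go on, and it could see no computed number at all: no energy, no distance, no bond order. The step as drawn is `CCC[N:6]([C:2](C)=O)/[C:8](C)=[N:7]/CC>>CCC/[N:6]=[C:8](\C)[N:7](CC)[C:2](C)=O`. As drawn, from left to right, this step is a 1,3-shift of an acyl group between the two nitrogens of an amidine.

In the reactant the acetyl carbon C2 is bonded to N6, the nitrogen that bears the propyl group, and C8, which bears a methyl group, is drawn double to N7, the nitrogen that bears the ethyl group. In the product the acetyl group stands on N7 and the double bond runs from C8 to N6. So C2-N7 forms and C2-N6 breaks, while N6-C8 rises to a double bond and C8-N7 drops to a single bond.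

The forecaster reasoned that the two nitrogens differ only in propyl against ethyl, so that reactant and product should lie almost level in energy. It reasoned that this likeness should place the transition state at the midpoint of the path. The forecaster expected the breaking and the forming bond to be almost equal in length there, both stretched past a normal amide bond and both short enough to keep real bonding. The forecaster pictured N7 attacking C2 within a tight cyclic arrangement with C2-N6 stretching. It reasoned that this arrangement and the partial loss of the old amide link should cost energy. It reasoned that a nucleophilic N7 and a strong carbonyl acceptor should keep that cost in check. The forecaster concluded that these costs would give one firm figure for the barrier and a central transition state.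

Take the two bonds at C2 first. The optimised reactant has a C2-N6 distance of 1.40 Å at the reactant end of the path, and the optimised product carries the new bond with a C2-N7 distance of 1.40 Å at the product end of the path. Between those two ends the path crosses a transition state with a single imaginary frequency of 236i cm-1. The breaking bond there shows a C2-N6 distance of 1.65 Å at the transition state. The forecast of 1.95 Å for C2-N6 was 0.30 Å too long. The forming bond stands at a C2-N7 distance of 1.75 Å; the forecast of 1.95 Å for C2-N7 was 0.20 Å too long.

Next comes the energy. Barriers are counted from the minimum at the reactant end of the path; unless something else is named they are given in electronic energy, in the gas phase, at ωB97X-D/def2-TZVP//B3LYP-D3(BJ)/def2-SVP. Across the whole step the calculation has a reaction energy in electronic energy between the minima at the two ends of the path at ωB97X-D/def2-TZVP//B3LYP-D3(BJ)/def2-SVP in the gas phase that comes to 0.7 kcal/mol. The climb to the transition state is a barrier in electronic energy above the minimum at the reactant end of the path at ωB97X-D/def2-TZVP//B3LYP-D3(BJ)/def2-SVP in the gas phase that comes to 29.0 kcal/mol. The blind forecast of 29.0 kcal/mol for the barrier in electronic energy above the minimum at the reactant end of the path at ωB97X-D/def2-TZVP//B3LYP-D3(BJ)/def2-SVP in the gas phase was exactly right, which counts as a hit.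

Now the bonding in that structure. The charges are IAO charges and the bond orders are of Wiberg's kind, in the IAO basis, at B3LYP-D3(BJ)/def2-SVP. The two bonds to C2 show C2-N7 with a bond order of 0.56 at the transition state and C2-N6 with a bond order of 0.66. Inside the amidine unit the calculation has N6-C8 with a bond order of 1.40 and C8-N7 with a bond order of 1.43.

The charges can be laid beside those of the reactant, atom by atom. C2 carries a charge of 0.43 e on C2 at the reactant end of the path and then a charge of 0.45 e on C2 at the transition state. N6 has a charge of -0.19 e on N6 at the reactant end of the path and then a charge of -0.22 e on N6 at the transition state. N7 has a charge of -0.32 e on N7 at the reactant end of the path and then a charge of -0.26 e on N7 at the transition state.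

What moves as the molecule crosses the top? Of the stretching of the two forming and breaking bonds in the imaginary mode, C2-N7 makes up 67%.

How far have the bonds come by that point? C2-N7 has covered 49% of the way to its product bond order at the transition state, and C2-N6 has covered 42% of the way to its product bond order. The two forming and breaking bonds have made 46% of their change in bond order on average. The blind forecast that the transition state would be central holds: this is a central transition state.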